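`CC[C:4]([CH:2]=[CH2:8])=[CH2:6].O=C[C:5](F)=[CH2:9]`

The ethyl group sits on C4 of the diene `C=CC(=C)CC`, and a methoxy group sits on the same carbon of the diene `C=CC(=C)OC`. Nothing else differs between the two reactions. The dienophile `[CH2:9]=[C:5](F)C=O` carries fluorine and the formyl group on C5, and its other reacting carbon, C9, is a bare methylene end. Drawn with labels, the ethyl member is `CC[C:4]([CH:2]=[CH2:8])=[CH2:6].O=C[C:5](F)=[CH2:9]>>CC[C:4]1=[CH:2][CH2:8][CH2:9][C@:5](F)(C=O)[CH2:6]1`, and the methoxy member is `CO[C:4]([CH:2]=[CH2:8])=[CH2:6].O=C[C:5](F)=[CH2:9]>>CO[C:4]1=[CH:2][CH2:8][CH2:9][C@@:5](F)(C=O)[CH2:6]1`. C4 itself takes on no new bond; it stands next to C6, one of the two diene ends, and C2 links it to the other end, C8. Two bonds form, C8-C9 and C6-C5, and a ring of six carbons closes. In that ring C2-C4 rises to a double bond, while C4-C6, C2-C8 and C5-C9 each drop to a single bond.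

The forecaster reasoned that methoxy is a strong donor and ethyl a weak one. It reasoned that the stronger donor would narrow the gap between the occupied orbital of the diene and the empty orbital of the dienophile. The forecaster expected the methoxy member to have the lower barrier by a margin typical of going from an alkyl to an alkoxy donor at that position.

Unless something else is named, barriers are counted from the separated molecules and given in electronic energy, in the gas phase, at ωB97M-V/def2-TZVP//B3LYP-D3(BJ)/def2-SVP. On the order of the two members, the blind forecast that the methoxy member would have the lower barrier does not hold: the barrier in electronic energy above the separated molecules at ωB97M-V/def2-TZVP//B3LYP-D3(BJ)/def2-SVP in the gas phase for the methoxy member, 19.1 kcal/mol, is higher than that for the ethyl member, 17.3 kcal/mol. The blind forecast of 3.0 kcal/mol for the gap by which the methoxy member would lie below the other, both barriers taken in electronic energy above the separated molecules at ωB97M-V/def2-TZVP//B3LYP-D3(BJ)/def2-SVP in the gas phase, came out 4.8 kcal/mol too large. In the calculation, the barrier in electronic energy above the separated molecules at ωB97M-V/def2-TZVP//B3LYP-D3(BJ)/def2-SVP in the gas phase of the methoxy member lies 1.8 kcal/mol above that of the ethyl member. For comparison, the barrier in electronic energy above the separated molecules at B3LYP-D3(BJ)/def2-SVP in the gas phase for the ethyl member, 9.8 kcal/mol, is lower than that for the methoxy member, 11.4 kcal/mol.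

Bond orders are Wiberg bond orders in the IAO basis and charges are IAO charges, at B3LYP-D3(BJ)/def2-SVP. The new bond at the substituted end of the diene is C6-C5, and its partner is C8-C9. How far has each come in the two members? C8-C9 is further along than C6-C5 at the transition state of the ethyl member, and at the transition state of the methoxy member, C6-C5 is less advanced than C8-C9. Along the path, the transition state is early in both members. Elsewhere in the two transition states, the two members are about the same in the mean share of their change in bond order that the two forming bonds have made, the charge on C8, the charge on C9, the charge on C5 and the synchronicity, all at the transition state. At the end of the step, the reaction energy in electronic energy between the separate, relaxed molecules of the two sides at ωB97M-V/def2-TZVP//B3LYP-D3(BJ)/def2-SVP in the gas phase for the ethyl member, -50.3 kcal/mol, and that for the methoxy member, -49.7 kcal/mol, are about the same. C6 remains to be looked at, and the charge on C6 at the transition state of the methoxy member, -0.34 e, is more negative than that at the transition state of the ethyl member, -0.27 e. Does the charge on C6 go along with the barrier here?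

In this pair the lower barrier in electronic energy above the separated molecules at ωB97M-V/def2-TZVP//B3LYP-D3(BJ)/def2-SVP in the gas phase goes with the less negative charge on C6 at the transition state.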